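The bonds to make and break are in this drawing, `[n:7]1c2c(cc(C#Cc3c(F)cccc3F)c1)cc[nH]2.C[CH2:4][Br:3]>>[n+:7]1([CH2:4]C)cc(cc2c1[nH]cc2)C#Cc1c(cccc1F)F.[Br-:3]`: N7-C4 forms and C4-Br3 breaks. In kind, the step is an SN2 attack on an alkyl halide by a pyridine-type ring nitrogen.

The substrate has two fused rings, one of six atoms and one of five, and a carbon-carbon triple bond links the six-membered ring to a benzene ring with two fluorines. Of its two ring nitrogens, N7 bears no hydrogen, and the other keeps its hydrogen on both sides of the arrow. The bromoethane offers C4, the methylene carbon that bears bromine. The reactant side holds two neutral molecules; the product side holds a ring cation, with the positive charge on N7, and a bromide anion.

How high is the barrier of this step? When I read a barrier, I ask what the figure stands for. Which kind of energy is meant, and where does the count begin?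

A word on terms: gas-phase electronic energy is meant, measured from the isolated molecules, unless noted. OrbMol v2 (a neural network potential) provided both geometries and energies. The calculation puts this step at a 28.0 kcal/mol barrier in electronic energy above the separated molecules. The path was traced from a single initial conformer.

Now the kind of energy. The treatment of low modes after Grimme gives each vibration an entropy between that of a harmonic oscillator and that of a free rotor, closer to the rotor the softer the vibration, while zero-point energy and enthalpy stay harmonic. The same saddle point then carries a 41.0 kcal/mol barrier in free energy (298 K, 1 atm, low modes after Grimme) above the isolated molecules. Put as a shift, free energy in place of electronic energy raises the barrier measured from the separated molecules by 13.0 kcal/mol.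

Then the zero of the count. The two partners offer two zeros for one saddle point. The second zero gives a 34.6 kcal/mol barrier in electronic energy above the two partners' complex. Counting from the complex of the two partners instead of the isolated molecules adds 6.6 kcal/mol to the electronic barrier. Beside it stands a 35.4 kcal/mol barrier in free energy above the complex of both partners. The potential imitates ωB97M-V in def2-TZVPD.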